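`[O:7]1[CH2:3][C@@H:4]([C@@H:10]([OH:9])[C@@H:8]([OH:5])[C@H:2]1[CH2:6]O)[n:1]1cc(COc2ccccc2)nn1`

A: A saturated ring containing O7 carries a triazole at C4 through the C4-N1 bond, and from that triazole a methylene and an ether oxygen lead on to a benzene ring. Here it is: `[O:7]1[CH2:3][C@@H:4]([C@@H:10]([OH:9])[C@@H:8]([OH:5])[C@H:2]1[CH2:6]O)[n:1]1cc(COc2ccccc2)nn1`

B: Energies and structures were obtained with the neural network potential OrbMol v2.

A: Which part of the drawing folds?

B: The step is a tetrahydropyran ring passing out of its chair.

A: Then the moving atoms are C2, C8, C10, C4, C3 and O7?

B: Yes. C2 carries the hydroxymethyl group through C6, C8 and C10 carry hydroxyl groups, C4 carries the triazole, and C3 bears only hydrogens.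

A: How do those groups stand at the start?

B: C6 on C2 is equatorial, O5 on C8 is axial, O9 on C10 is equatorial and N1 on C4 is equatorial in the starting chair. A chair with an axial group need not be the lower of the ring's two chairs.

A: What shape does the ring take along the way?

B: A chair stands at the start and a boat-like form at the end. In the chair the total pucker of the ring is 0.58 Å, at the top 0.59 Å, in the boat-like form 0.74 Å.

A: And what does the fold cost?

B: Gas-phase electronic energy is meant, counted from the starting form. The path crosses a saddle point 8.3 kcal/mol above the start. The barrier rests on one starting conformer.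

A: Where does it come to rest?

B: The second minimum sits 4.6 kcal/mol above the first. That leaves 3.7 kcal/mol for the reverse step.

A: Whose results stand behind the model?

B: The potential was trained to match ωB97M-V in def2-TZVPD.

A: Does the path reach the other chair?

B: The opposite chair lies beyond this step and was not calculated.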